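Which bonds have to change in `CC(C)O[C:9](=[O:4])[CH:2]=[C:10]=[O:7].C[C:6](C(F)(F)F)=[O:5]>>CC(C)O[C:9]1=[CH:2][C:10](=[O:7])[O:5][C@@:6](C)(C(F)(F)F)[O:4]1`, and how high is the barrier of this step?

Two bonds have to be made, O4-C6 and C10-O5, and nothing is broken outright: every other change is a change of bond order. The step drawn here, read from left to right, is a [4+2] cycloaddition of an alpha-oxoketene with a carbonyl compound to a 1,3-dioxin-4-one.

Let us take the two molecules in turn. `CC(C)O[C:9](=[O:4])[CH:2]=[C:10]=[O:7]` holds a chain of three carbons, C9, C2 and C10. C9 is the carbon of an ester group: it carries the isopropoxy oxygen and a double bond to O4. C2 bears one hydrogen and a double bond to C10. C10, the ketene carbon, has a second double bond, to O7, and no hydrogen. The other molecule, `C[C:6](=[O:5])C(F)(F)F`, is a ketone: C6 carries a methyl group, a trifluoromethyl group and a double bond to O5.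

The reacting stretch of the ketene runs O4, C9, C2, C10, four atoms long, and the ketone offers the two atoms C6 and O5. The ends of the stretch are the atoms that take up the new bonds: O4 goes to C6, and C10 goes to O5. Along the stretch, O4-C9 drops to a single bond, C9-C2 rises to a double bond and C2-C10 drops to a single bond. In the ketone, C6-O5 drops to a single bond. C10-O7 is drawn double on both sides of the arrow.

What is new in `CC(C)O[C:9]1=[CH:2][C:10](=[O:7])[O:5][C@@:6](C)(C(F)(F)F)[O:4]1` is a six-membered ring with two oxygens in it. C6 now bears O4 and O5 beside its methyl and trifluoromethyl groups and is drawn as a stereocentre, and C10 now carries O5 as well as its double bond to O7.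

The geometries come from B3LYP-D3(BJ)/def2-SVP; the barriers, electronic energies in the gas phase, count from the complex of the two partners. A complex of the two molecules lies 9.2 kcal/mol below them at B3LYP-D3(BJ)/def2-SVP, and the saddle point 1.4 kcal/mol below them: counted from the separated molecules the barrier would be negative, so the barriers here count from the complex. The depth of the complex is no sharp number here: in a double-zeta basis close partners borrow each other's basis functions, and that lowers both the complex and the transition state by a few kcal/mol against the separated molecules. +2.8 kcal/mol: by so much this step's barrier moves from B3LYP-D3(BJ)/def2-SVP, 7.8 kcal/mol, to B3LYP-D3(BJ)/def2-TZVP, 10.6 kcal/mol. The class's own record, 248 steps computed alike: a median move of +1.7 kcal/mol, eight of ten from +0.8 kcal/mol to +2.4 kcal/mol: this step lies over the upper end of that span. For a next step of this class computed alike: add the class's median to the barrier at B3LYP-D3(BJ)/def2-SVP and allow for 0.9 kcal/mol: in eight of ten or more of these steps the sum lay that near the barrier at B3LYP-D3(BJ)/def2-TZVP. This step's own sum, 9.5 kcal/mol, misses its barrier at B3LYP-D3(BJ)/def2-TZVP by 1.1 kcal/mol: more than the allowance; without the median added the miss is 2.8 kcal/mol; this step is one of the 248 steps counted.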